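On seeing the structures, the forecaster thought of a hydroxyl group walking from one end of a three-carbon unit to the other. The drawn structures say that much to anyone. In `C=[C:5]([OH:8])[C:9](O)=[C:4](N)N` the oxygen O8 sits on C5. In `C=[C:5]=[C:9](O)[C:4](N)(N)[OH:8]` it sits on C4, beside the two amino groups. C5-O8 breaks and C4-O8 forms. C9-C4 drops to a single bond and C9-C5 rises to a double bond. The reacting atoms C4, C9, C5 and O8 close a ring of four atoms at the saddle point.

How hard should such a shift be? The forecaster reasoned that a four-centre migration of this kind would normally be strongly disfavoured, though it thought that a lone pair on the migrating oxygen could soften this. It reasoned further that the two amino groups would make C4 ready to capture an oxygen leaving with partial negative charge, and that this should bring the barrier down to something high but not prohibitive. The forecaster also expected the step to cost energy, since it thought a conjugated dienol would be given up for a cumulated allene. From that cost the forecaster inferred that the saddle point would look like the product. It pictured O8 bridging the two carbons, with the new bond expected to be fairly short and the old one expected to be considerably stretched.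

What has to be known to begin with is where O8 stands at the saddle point. The starting value is C5-O8 measuring 1.38 Å at the reactant end of the path, and the bond to be made ends as C4-O8 measuring 1.41 Å at the product end of the path. For the new bond, the optimised saddle point has C4-O8 measuring 2.04 Å at the transition state. The forecast of 1.95 Å for C4-O8 came out 0.09 Å too short, which counts as a hit. The old bond comes next, and the calculation finds C5-O8 measuring 1.84 Å. On this second distance, the forecast of 2.05 Å for C5-O8 came out 0.21 Å too long.

Is this structure a true saddle point, and what moves in it? It carries a single imaginary frequency of 556i cm-1. Within that mode, of the stretching of the two forming and breaking bonds in the imaginary mode, C5-O8 makes up 71%.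

Lengths alone do not say how far the bonding has changed, and that needs a definition: by bond order is meant the Wiberg bond order in the IAO basis, by charge the IAO charge, at B3LYP-D3(BJ)/def2-SVP. With it in hand, C4-O8 has covered 32% of the way to its product bond order at the transition state, and C5-O8 has covered 58% of the way to its product bond order. On average the two forming and breaking bonds stand at 45% of their change in bond order. As to the place of the saddle point on the path, the blind forecast that the transition state would be late does not hold: the saddle point is central.

Does charge gather on the travelling oxygen? The reactant has O8 with a charge of -0.48 e at the reactant end of the path, against O8 with a charge of -0.65 e at the transition state. The receiving carbon goes from C4 with a charge of 0.22 e at the reactant end of the path to C4 with a charge of 0.38 e at the transition state.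

What remains is the energy, and before any value the convention must be fixed: energies are given in electronic energy at M06-2X/def2-TZVP//B3LYP-D3(BJ)/def2-SVP in the gas phase, unless something else is named, and a barrier is counted from the minimum at the reactant end of the path. The cost of the whole step is a 21.6 kcal/mol reaction energy in electronic energy between the minima at the two ends of the path at M06-2X/def2-TZVP//B3LYP-D3(BJ)/def2-SVP in the gas phase. How high is the climb itself? The computed path, of which the path runs in one stage, passes over a barrier of 77.4 kcal/mol in electronic energy above the minimum at the reactant end of the path at M06-2X/def2-TZVP//B3LYP-D3(BJ)/def2-SVP in the gas phase. The blind forecast of 40.0 kcal/mol for the barrier in electronic energy above the minimum at the reactant end of the path at M06-2X/def2-TZVP//B3LYP-D3(BJ)/def2-SVP in the gas phase came out 37.4 kcal/mol too low.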